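On seeing the structures, the forecaster thought of a single event in which a charged three-atom unit inserts into an unactivated bond of methane. As drawn, partner A is `[H]/[N:8]=[C-:9]\[NH+:4]=[N:6]\C`, which bears N4, N6, N8 and C9, and partner B is `[CH4:3]`, which bears C3 and H3. C9 carries a formal negative charge and N4 a formal positive one. N6 stands at the other end of the unit and bears a methyl group. On the way to the product `[H]/[N:8]=[C:9](/[CH3:3])[NH:4][NH:6]C`, C3-C9 forms, N6-H3 forms, and C3-H3 breaks.

The forecaster reasoned that the whole difficulty would lie in methane. Its bond to hydrogen was thought to be strong and nonpolar, so that C9 would have to push into a filled bond while H3 would be released only reluctantly. The forecaster argued that the negative charge on C9 would be spread over the neighbouring nitrogen atoms, which should leave C9 a poor nucleophile. It reasoned further that the product would offer no special driving force. The barrier was accordingly expected to be high.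

For the geometry, the forecaster pictured H3 roughly midway between C3 and N6. The forecaster thought that C3-C9 would still be long at the saddle point but clearly on its way, since the new carbon-carbon bond should have to be substantially made before H3 could leave. The forecaster judged the bond accounting to look unfavourable, with a strong bond traded for two that it mistakenly took to be only slightly stronger (together they are far stronger) and with conjugation expected to be given up. From this it reasoned that the transition state would be late.

The calculation can now be taken item by item, beginning with the geometry. The optimised saddle point has C3-C9 measuring 2.26 Å at the transition state, against C3-C9 measuring 1.51 Å at the product end of the path. On this distance, the blind forecast of 2.20 Å for C3-C9 at the transition state is 0.06 Å shorter than the calculated value and counts as a hit. The hydrogen in flight is the next matter: the same structure shows N6-H3 measuring 1.38 Å and C3-H3 measuring 1.31 Å. The forecast of 1.30 Å for N6-H3 is 0.08 Å shorter than the calculated value and counts as a hit. The motion across the saddle point is characterised by a single imaginary frequency of 1266i cm-1. Within that mode, of the stretching of the three forming and breaking bonds in the imaginary mode, N6-H3 makes up 51%, and of the stretching of the three forming and breaking bonds in the imaginary mode, C3-H3 makes up 48%.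

Energies need a convention: the level is M06-2X/def2-TZVP//B3LYP-D3(BJ)/def2-SVP in the gas phase and the energies are given in electronic energy, unless something else is named; a barrier is counted from the complex of the two partners. The partition of the climb between the two molecules can be stated in one comparison: the electronic distortion energy of partner A at B3LYP-D3(BJ)/def2-SVP in the gas phase, 16.1 kcal/mol, is smaller than that of partner B, 20.0 kcal/mol. Set against these costs is an electronic interaction energy of -16.9 kcal/mol between the two distorted partners at the transition state at B3LYP-D3(BJ)/def2-SVP in the gas phase. The climb itself comes out as a 21.3 kcal/mol barrier in electronic energy above the complex of the two partners at M06-2X/def2-TZVP//B3LYP-D3(BJ)/def2-SVP in the gas phase. As to its height, the blind forecast of 42.0 kcal/mol for the barrier in electronic energy above the complex of the two partners at M06-2X/def2-TZVP//B3LYP-D3(BJ)/def2-SVP in the gas phase lies 20.7 kcal/mol over the calculated value. Across the whole step the calculation finds a reaction energy of -73.7 kcal/mol in electronic energy between the minima at the two ends of the path at M06-2X/def2-TZVP//B3LYP-D3(BJ)/def2-SVP in the gas phase. At this level the step is strongly downhill, so the guesses of no special driving force and of unfavourable bond accounting do not hold.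

What remains is the place of the saddle point along the change in bonding. A definition is needed here: by bond order is meant the Wiberg bond order in the IAO basis, by charge the IAO charge, at B3LYP-D3(BJ)/def2-SVP. For the carbon-carbon contact, C3-C9 has made 29% of its change in bond order at the transition state. For the two bonds to the migrating hydrogen, N6-H3 has made 41% of its change in bond order, and C3-H3 has made 44% of its change in bond order. By this measure C3-C9 lags behind the hydrogen transfer, against the guess that it would have to be substantially made before H3 could leave. In the computed bond orders, the three forming and breaking bonds have made 38% of their change in bond order on average. Regarding the character of the transition state, the blind forecast that the transition state would be late does not hold: this is an early transition state.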